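On seeing `[H]/N=[CH:2]/[NH:6]N/[CH:5]=[C:9](/C)N` beside `[H]/N=[CH:2]/[C@@:9](C)(N)[CH:5]1N[NH:6]1`, the forecaster thought of a carbon group that walks along a chain while a small ring closes. The drawn structures show what has to happen. C2, the carbon that carries the imine nitrogen, is bonded to N6 in the reactant and to C9 in the product. N6 is bonded to the second nitrogen of the hydrazine unit, and that nitrogen is bonded to C5. In the product N6 is bonded to C5 as well, so a ring of three atoms, two nitrogens and one carbon, stands there. The bond C9-C2 forms, the bond N6-C5 forms, and the bond N6-C2 breaks. C9 keeps its methyl group and its amino group throughout.

How would the carbon-carbon bond come about? The forecaster reasoned that C9 should be the attacking site, in the mistaken belief that the amino group and the methyl group on it would push electron density toward it, when in fact they push π density toward the far carbon of the double bond, C5. It reasoned that C2 would be the site attacked, and that the imine nitrogen on C2 could take up the density that arrives.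

What would this cost? The forecaster argued that the small ring would be hard to close and that the product would give up the extended conjugation of the open chain. It expected bond breaking and ring closure to happen with no help from each other, so the barrier should be large.

What would the saddle point look like? The forecaster pictured a tight arrangement that would lie near the closed product, a late one. The new carbon-carbon bond was expected to be partly made there, and the bond from N6 to C2 was expected to be stretched but still present.

Now to the optimised geometry. The reacting atoms C2, C9, C5 and N6 form a ring of four atoms at the saddle point. The carbon-carbon contact comes up as a C9-C2 distance of 1.87 Å at the transition state, against a C9-C2 distance of 1.53 Å at the product end of the path. The blind forecast of 2.15 Å for C9-C2 at the transition state was 0.28 Å too long.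

The next question is how far C2 has left N6. The path starts from an N6-C2 distance of 1.37 Å at the reactant end of the path, and the saddle point has an N6-C2 distance of 1.51 Å at the transition state. On this separation, the forecast of 2.05 Å for N6-C2 was 0.54 Å too long.

The third bond closes the small ring. In the calculation, N6-C5 at the transition state, 1.68 Å, is longer than N6-C2, 1.51 Å. The closed ring at the end of the path shows an N6-C5 distance of 1.44 Å at the product end of the path.

Lengths alone leave open how much bonding each contact holds. A word on the scheme is needed here: the charges are IAO charges and the bond orders are of Wiberg's kind, in the IAO basis, at B3LYP-D3(BJ)/def2-SVP. For the two new bonds, C9-C2 has covered 58% of the way to its product bond order at the transition state, and N6-C5 has covered 61% of the way to its product bond order. For the bond that is given up, N6-C2 has covered 27% of the way to its product bond order. The sequence is the same when the whole path is followed: along the path C9-C2 and N6-C5 change together, and along the path N6-C2 lags behind N6-C5. The old double bond of the chain is touched too, with a C9-C5 bond order of 1.10 at the transition state.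

Where does that place the saddle point between the two ends? The computed bond orders say that on average the three forming and breaking bonds stand at 49% of their change in bond order. The blind forecast that the transition state would be late does not hold: the saddle point is central.

The energies remain. Their convention comes before them: barriers are counted from the minimum at the reactant end of the path; unless something else is named they are given in electronic energy, in the gas phase, at ωB97M-V/def2-TZVP//B3LYP-D3(BJ)/def2-SVP. The closed product lies at a 10.7 kcal/mol reaction energy in electronic energy between the minima at the two ends of the path at ωB97M-V/def2-TZVP//B3LYP-D3(BJ)/def2-SVP in the gas phase. The climb to the four-atom ring is a barrier in electronic energy above the minimum at the reactant end of the path at ωB97M-V/def2-TZVP//B3LYP-D3(BJ)/def2-SVP in the gas phase that comes to 72.3 kcal/mol. As to that height, the blind forecast of 45.0 kcal/mol for the barrier in electronic energy above the minimum at the reactant end of the path at ωB97M-V/def2-TZVP//B3LYP-D3(BJ)/def2-SVP in the gas phase was 27.3 kcal/mol too low.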